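A methoxy group on one carbon and two hydroxyl groups on the next are what the drawing puts at the reacting centre: `C[O:5][C@H:4](C)[C:7](C)(O)[OH:8]>>C[O:5][C@:7](C)(O)[C@H:4](C)[OH:8]`. A class here gathers steps in which the same bonds change; in this step two carbon-oxygen bonds form and two carbon-oxygen bonds break; its fellow members are steps that start from one molecule, from two public data sets, recomputed here. For the class it counts which bonds change and which of them share an atom, nothing else in the molecule; no member has more than 9 non-hydrogen atoms.

The reactant is one open-chain molecule with C4 joined to C7. C4 carries a hydrogen, a methyl group and the oxygen O5, and O5 carries a methyl group of its own, giving a methoxy group on that carbon. C4 is drawn as a stereocentre. C7 carries a methyl group, the hydroxyl oxygen O8 and a second hydroxyl group that has no label, and it bears no hydrogen. Four bonds change in the one step. C7-O5 forms and C4-O5 breaks. C4-O8 forms and C7-O8 breaks. At the saddle point C4, O5, C7 and O8 make up a ring of four atoms. In the product C7 bears the methoxy group beside its unlabelled hydroxyl group and its methyl group, and it is drawn as a new stereocentre. C4 now bears the hydroxyl group of O8 beside its hydrogen and its methyl group.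

In this class one molecule passes through the saddle point; its barriers here are measured from the minimum at the reactant end of the path, at B3LYP-D3(BJ)/def2-SVP, gas phase, on that level's own geometries and harmonic frequencies. The zero-point energy is the vibrational energy left at absolute zero; the saddle point's share less the starting point's is added to the electronic barrier. A correction of -3.7 kcal/mol leads from this step's barrier of 81.5 kcal/mol in electronic energy to 77.8 kcal/mol with zero-point energy. The class is counted over 127 steps: their median correction is -3.4 kcal/mol, and four in five of them fall between -4.2 kcal/mol and -2.8 kcal/mol; the step told here lies inside that range. With only the electronic barrier of a further step in hand: take off 3.4 kcal/mol, keep 0.8 kcal/mol as margin; at least four of five counted steps lay inside. Tried on this step: 81.5 kcal/mol with 3.4 kcal/mol taken off comes to 78.1 kcal/mol; the calculation gives 77.8 kcal/mol: 0.3 kcal/mol off, inside the margin.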